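Start with the atoms that react in `c1ccc([N+:8](=[CH2:3])[O-:5])cc1.O=C1OC(=O)[CH:4]=[CH:2]1>>O=C1OC(=O)[C@H:4]2[O:5][N:8](c3ccccc3)[CH2:3][C@@H:2]12`. C3 is a methylene end, joined to N8 by a double bond. N8 carries the positive formal charge and a phenyl group, and it is bonded to O5, which carries the negative formal charge. C2 and C4 are joined by a double bond. Each carries one hydrogen and is bonded to a carbonyl carbon of the cyclic anhydride.

Which bonds change in the drawing? Two bonds form, C3-C2 and O5-C4. C3-N8 drops to a single bond, and so does C2-C4.

As drawn, from left to right, this step is a 1,3-dipolar cycloaddition of a nitrone to an alkene.

What might be expected from these structures alone? The forecaster reasoned that the two carbonyl groups would hold the alkene's accepting orbital low. It mistakenly reasoned that the unsubstituted methylene end C3 would be highly nucleophilic, though a nitrone's nucleophilic end is the oxygen. It thought the main interaction would run from the dipole's filled orbital to the alkene's empty one. The forecaster judged the two partners to be well matched. For the overall change, the forecaster reasoned that trading the carbon-carbon pi bond and the carbon-nitrogen pi character for two new sigma bonds would release a great deal of energy. It thought the lost conjugation of the carbonyl groups would offset part of that.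

What does "the barrier" refer to? One convention comes first: unless something else is named, an energy here is an electronic energy at ωB97M-V/def2-TZVP on geometries from B3LYP-D3(BJ)/def2-SVP in the gas phase and a barrier is counted from the separated molecules. For this saddle point, the calculation finds a barrier that comes to 1.9 kcal/mol in electronic energy above the separated molecules at ωB97M-V/def2-TZVP//B3LYP-D3(BJ)/def2-SVP in the gas phase. The blind forecast of 12.0 kcal/mol for the barrier in electronic energy above the separated molecules at ωB97M-V/def2-TZVP//B3LYP-D3(BJ)/def2-SVP in the gas phase lies 10.1 kcal/mol over the calculated value.

Does the starting point change the figure? The same saddle point has a barrier that comes to 10.5 kcal/mol in electronic energy above the complex of the two partners at ωB97M-V/def2-TZVP//B3LYP-D3(BJ)/def2-SVP in the gas phase.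

What happens when the bare electronic energy is corrected? The first correction brings a barrier that comes to 3.3 kcal/mol in electronic energy with zero-point energy above the separated molecules at ωB97M-V/def2-TZVP//B3LYP-D3(BJ)/def2-SVP in the gas phase. Going from electronic energy to electronic energy with zero-point energy at B3LYP-D3(BJ)/def2-SVP in the gas phase raises the barrier, counted from the separated molecules, by 1.4 kcal/mol.

What does the enthalpy add? The enthalpy of activation is the heat content of the saddle point minus that of the starting molecules, with vibrational, rotational and translational energy counted in. The next entry is a barrier that comes to 2.9 kcal/mol in enthalpy above the separated molecules at ωB97M-V/def2-TZVP//B3LYP-D3(BJ)/def2-SVP in the gas phase. Going from electronic energy to enthalpy at B3LYP-D3(BJ)/def2-SVP in the gas phase moves the barrier, counted from the separated molecules, by 1.0 kcal/mol: the two values count as about the same.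

And the free energy? The calculation places here a barrier that comes to 15.9 kcal/mol in free energy (harmonic, 1 atm) above the separated molecules at ωB97M-V/def2-TZVP//B3LYP-D3(BJ)/def2-SVP in the gas phase. Going from electronic energy to free energy (harmonic, 1 atm) at B3LYP-D3(BJ)/def2-SVP in the gas phase raises the barrier, counted from the separated molecules, by 14.0 kcal/mol. A different treatment of the low modes yields a barrier that comes to 16.9 kcal/mol in free energy (low modes after Grimme, 1 atm) above the separated molecules at ωB97M-V/def2-TZVP//B3LYP-D3(BJ)/def2-SVP in the gas phase.

What does the standard state do? The harmonic treatment now yields a barrier that comes to 14.0 kcal/mol in free energy (harmonic, 1 M) above the separated molecules at ωB97M-V/def2-TZVP//B3LYP-D3(BJ)/def2-SVP in the gas phase. The treatment after Grimme yields a barrier that comes to 15.0 kcal/mol in free energy (low modes after Grimme, 1 M) above the separated molecules at ωB97M-V/def2-TZVP//B3LYP-D3(BJ)/def2-SVP in the gas phase.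

Where does the step lead? The two sides show a reaction energy that comes to -37.2 kcal/mol in electronic energy between the separate, relaxed molecules of the two sides at ωB97M-V/def2-TZVP//B3LYP-D3(BJ)/def2-SVP in the gas phase. The blind forecast of -38.0 kcal/mol for the reaction energy in electronic energy between the separate, relaxed molecules of the two sides at ωB97M-V/def2-TZVP//B3LYP-D3(BJ)/def2-SVP in the gas phase lies 0.8 kcal/mol under the calculated value and counts as a hit. The path shows a reaction energy that comes to -28.7 kcal/mol in electronic energy between the minima at the two ends of the path at ωB97M-V/def2-TZVP//B3LYP-D3(BJ)/def2-SVP in the gas phase. The geometries alone show a reaction energy that comes to -22.7 kcal/mol in electronic energy between the minima at the two ends of the path at B3LYP-D3(BJ)/def2-SVP in the gas phase.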